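The bond to be made in `CO/[C:4](=[N:6]\C)[N-:8][N+:9]#[C:2]c1ccc(C)cc1>>CO[c:4]1[n:6](C)[c:2](-c2ccc(C)cc2)[n:9][n:8]1` is C2-N6, and no bond has to be broken outright. The chain runs from C2 through N9 and N8 to C4 and on to N6, so the new bond joins its two ends. The step drawn here, read from left to right, is a ring closure of an N-imidoyl nitrile imine to a 4H-1,2,4-triazole.

C2 carries the tolyl group and is drawn with a triple bond to N9, which bears the formal positive charge, while N8 bears the formal negative charge. C4 carries the methoxy group, and N6, joined to C4 by a double bond, carries the methyl group. The product contains a five-membered ring. As drawn, N8-C4 rises to a double bond, C4-N6 drops to a single bond, and C2-N9 passes from triple to double.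

That leaves several questions open. How far has C2-N6 come when the system crosses the saddle point? How far have the neighbouring bonds moved by then? Does charge pass between N6 and C2 on the way there? How high is the climb, and where does the step end?

Bond orders are Wiberg bond orders in the IAO basis and charges are IAO charges, at B3LYP-D3(BJ)/def2-SVP. The optimised saddle point has a single imaginary frequency of 189i cm-1. Its geometry shows a C2-N6 distance of 2.46 Å at the transition state, alongside C2-N6 with a bond order of 0.18. C2-N6 has made 12% of its change in bond order. The neighbouring bonds at that point are N8-C4 with a bond order of 1.14, C2-N9 with a bond order of 2.20 and C4-N6 with a bond order of 1.64.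

On the question of charge, the calculation starts from a charge of -0.42 e on N6 at the reactant end of the path, beside a charge of 0.09 e on C2. At the saddle point the same atoms carry a charge of -0.39 e on N6 at the transition state and a charge of 0.16 e on C2. The saddle point is early, and the path runs in one stage.

Now the energies: unless the sentence names something else, read every energy as electronic energy at ωB97M-V/def2-TZVP on geometries from B3LYP-D3(BJ)/def2-SVP in the gas phase and every barrier as measured from the minimum at the reactant end of the path. Reaching the saddle point costs, in the calculation, a barrier of 4.8 kcal/mol above the minimum at the reactant end of the path, in electronic energy at ωB97M-V/def2-TZVP//B3LYP-D3(BJ)/def2-SVP in the gas phase. For the step as a whole, the calculation arrives at a -57.9 kcal/mol reaction energy between the minima at the two ends of the path, in electronic energy at ωB97M-V/def2-TZVP//B3LYP-D3(BJ)/def2-SVP in the gas phase.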